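Look at what the forecaster could see: the two structures, the bonds that change, the level, the medium and the question asked. What it could not see was any number of the calculation. You get the same start, so here is the step as drawn: `COc1cccc(/[CH:4]=[CH:6]/[O:1][CH2:3][CH:9]=[CH2:8])c1>>COc1cccc([C@H:4]([CH2:8][CH:9]=[CH2:3])[CH:6]=[O:1])c1`. The step drawn here, read from left to right, is a Claisen-type [3,3]-sigmatropic rearrangement of an allyl vinyl or allyl aryl ether, sulfide or amine.

Read the labels with me. O1 carries C3, C3 is joined to C9, and C9 is double-bonded to C8. The other neighbour of O1 is C6, which is double-bonded to C4, and C4 bears the methoxy-substituted benzene ring. What must happen? C4-C8 forms and O1-C3 breaks. C6-O1 rises to a double bond and C3-C9 rises to a double bond, while C4-C6 drops to a single bond and C9-C8 drops to a single bond.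

What would you forecast from that alone? The forecaster reasoned that the ring on C4 would lose its conjugation with the double bond as C4 turned tetrahedral, and that this would nudge the barrier upward. It reasoned that the same ring could delocalise the character developing at C4, and that this would partly compensate. The meta methoxy group was thought to be too remote to do much. The forecaster concluded that the barrier should lie close to that of the parent allyl vinyl ether. The forecaster thought the allylic carbon-oxygen bond weak. The forecaster expected O1-C3 to be stretched at the saddle point and C4-C8 to be long. The forecaster judged the transition state to be central.

Now to the calculation, and to energies. Energies are given in electronic energy at B3LYP-D3(BJ)/def2-SVP in the gas phase and a barrier is counted from the reactant at its lowest located minimum, unless something else is named. What does the whole step release? The calculation has a -12.5 kcal/mol reaction energy at B3LYP-D3(BJ)/def2-SVP in the gas phase, in electronic energy, between the reactant and the product, each at its lowest located minimum. And how high is the barrier? Three other functionals speak before the one we started from. The first gives a barrier of 27.5 kcal/mol at PBE0-D3(BJ)/def2-TZVP//B3LYP-D3(BJ)/def2-SVP in the gas phase, in electronic energy, above the reactant at its lowest located minimum. The second arrives at a barrier of 31.2 kcal/mol at ωB97M-V/def2-TZVP//B3LYP-D3(BJ)/def2-SVP in the gas phase, in electronic energy, above the reactant at its lowest located minimum. The third comes to a barrier of 32.7 kcal/mol at ωB97X-D/def2-SVP//B3LYP-D3(BJ)/def2-SVP in the gas phase, in electronic energy, above the reactant at its lowest located minimum. Last in the row stands a barrier of 25.9 kcal/mol at B3LYP-D3(BJ)/def2-SVP in the gas phase, in electronic energy, above the reactant at its lowest located minimum. The blind forecast of 27.0 kcal/mol for the barrier in electronic energy above the reactant at its lowest located minimum at B3LYP-D3(BJ)/def2-SVP in the gas phase lies 1.1 kcal/mol over the calculated value and counts as a hit.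

Turn now to the saddle point itself. The optimised structure has a single imaginary frequency of 397i cm-1. The path runs in one stage. The six reacting atoms form a ring there, and the ring is a chair. What about the bond that breaks? You start from O1-C3 measuring 1.42 Å at the reactant end of the path and arrive at O1-C3 measuring 1.95 Å at the transition state. The forecast of 1.92 Å for O1-C3 is 0.03 Å shorter than the calculated value and counts as a hit. For the new bond the calculation has C4-C8 measuring 1.54 Å at the product end of the path and C4-C8 measuring 2.38 Å at the transition state. The forecast of 2.30 Å for C4-C8 is 0.08 Å shorter than the calculated value and counts as a hit.

One word on the scale before the last question: the charges are IAO charges and the bond orders are of Wiberg's kind, in the IAO basis. The saddle point shows a bond order of 0.28 for C4-C8 at the transition state and a bond order of 0.41 for O1-C3. Around C6 you find a bond order of 1.42 for C6-O1 and a bond order of 1.43 for C4-C6. Around C9 you find a bond order of 1.39 for C3-C9 and a bond order of 1.56 for C9-C8. And the oxygen? It carries a charge of -0.32 e on O1 at the reactant end of the path and then a charge of -0.41 e on O1 at the transition state. So how far along is the path at this point? C4-C8 has covered 28% of the way to its product bond order, and O1-C3 has covered 57% of the way to its product bond order. O1-C3 is further along than C4-C8 at the transition state. On average the two forming and breaking bonds stand at 42% of their change in bond order at the transition state. The blind forecast that the transition state would be central holds: the transition state is central.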